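Which bonds are lost, which are new, and what sits at the reacting atoms in this step? The groups can be read off the reaction as drawn: `O=[c:3]1[o:9][c:7](-c2ccc(C3CC3)cc2)[n:5][s:8]1>>O=[C:3]=[O:9].c1cc([C:7]#[N+:5][S-:8])ccc1C1CC1`. As drawn, from left to right, this step is a loss of carbon dioxide from a 1,3,4-oxathiazol-2-one to a nitrile sulfide.

The reactant `O=[c:3]1[o:9][c:7](-c2ccc(C3CC3)cc2)[n:5][s:8]1` holds a five-membered ring of two carbons, one oxygen, one nitrogen and one sulfur, and it carries no formal charge. C3 is the carbonyl carbon of that ring: it bears an exocyclic oxygen by a double bond, and its ring neighbours are O9 and S8. C7, the other ring carbon, has O9 and N5 as ring neighbours and carries a phenyl ring with a cyclopropyl group para to C7. S8 is bonded to C3 and N5. None of the reacting atoms carries a hydrogen.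

The right-hand side has two molecules. `O=[C:3]=[O:9]` is carbon dioxide, with C3 doubly bonded to the exocyclic oxygen of the reactant and to O9. `[S-:8][N+:5]#[C:7]c1ccc(C2CC2)cc1` is the nitrile sulfide, an open chain of C7, N5 and S8 with the cyclopropylphenyl group on C7, a formal positive charge on N5 and a formal negative charge on S8.

Two bonds break, and the ring comes apart into these two molecules: C7-O9 breaks, and S8-C3 breaks. C3-O9 rises to a double bond. C7-N5 rises to a triple bond. No bond joins a pair of atoms that were unbonded in the reactant.

The energies are electronic, in the gas phase; a reaction energy is the difference between the separate, relaxed molecules of the two sides; the two levels differ in how the energy is computed, not in the structures: the geometries are those of B3LYP-D3(BJ)/def2-SVP. For this step the calculation gives a reaction energy of 9.7 kcal/mol at B3LYP/def2-SVP and of 14.6 kcal/mol at B3LYP-D3(BJ)/def2-SVP; that is a shift of +4.9 kcal/mol. For this class (261 counted steps), shifts run from +4.5 kcal/mol to +5.3 kcal/mol in eight cases of ten, with a median of +4.8 kcal/mol; this step is among those counted and lies inside that span. Given a further step of the class, the class's rule gives that step's reaction energy at B3LYP-D3(BJ)/def2-SVP as the one at B3LYP/def2-SVP plus 4.8 kcal/mol, allowing 0.5 kcal/mol, as far as that span reaches from the median; the margin tells how well the one level can stand in for the other in this class, not how accurate either is. Applied to this step, the rule turns 9.7 kcal/mol into 14.5 kcal/mol (plus 4.8 kcal/mol), where B3LYP-D3(BJ)/def2-SVP gives 14.6 kcal/mol, 0.1 kcal/mol away, inside the margin.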